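`C1C[O:3][CH2:7]CO1`

Three atoms make up the ring in which the bonds change at the saddle point: C7, H7a and H7b. That ring belongs to the saddle point alone. Writing this down so I can find it again.

The step is `C1C[O:3][CH2:7]CO1>>C1C[O+:3]=[C-:7]CO1.[H][H]`. The reactant `C1C[O:3][CH2:7]CO1` is a six-membered ring with two oxygens, and C7 is a methylene carbon bonded to O3. Both hydrogens on C7 leave from that same carbon. C7-H7b breaks, C7-H7a breaks, and H7b-H7a forms, so the two hydrogens depart as `[H][H]`. What stays is `[C-:7]1=[O+:3]CCOC1`, drawn with a negative formal charge on C7, a positive formal charge on O3 and a double bond between them. In the drawing C7-O3 rises to a double bond. C7 ends up with two neighbours, O3 and the ring carbon on its other side.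

All structures, meaning the saddle point and the minima on both sides of it, were optimised at B3LYP-D3(BJ)/def2-SVP. The other two levels are single points on those structures.

Questions to carry into the numbers. How high is the climb to a saddle point where one carbon gives up two hydrogens at once? How does that height read when the level changes while the structures stay as they are? By how many kilocalories does each of the other levels move it?

Convention for these notes: what follows is electronic energy at B3LYP-D3(BJ)/def2-SVP in the gas phase wherever nothing else is named, with each barrier counted from the minimum at the reactant end of the path.

Barriers, level after level: keeping the structures of the saddle point and of the minima on both sides as B3LYP-D3(BJ)/def2-SVP gave them, the barrier in electronic energy above the minimum at the reactant end of the path in the gas phase is 88.4 kcal/mol at B3LYP-D3(BJ)/def2-SVP, 93.9 kcal/mol at M06-2X/def2-TZVP and 91.5 kcal/mol at ωB97M-V/def2-TZVP.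

Next the energy of the step from end to end. At the geometry's own level the calculation gives a 79.3 kcal/mol reaction energy in electronic energy between the minima at the two ends of the path at B3LYP-D3(BJ)/def2-SVP in the gas phase. The next level on the same structures yields a 79.4 kcal/mol reaction energy in electronic energy between the minima at the two ends of the path at M06-2X/def2-TZVP//B3LYP-D3(BJ)/def2-SVP in the gas phase. The third yields a 77.5 kcal/mol reaction energy in electronic energy between the minima at the two ends of the path at ωB97M-V/def2-TZVP//B3LYP-D3(BJ)/def2-SVP in the gas phase.

Finally the shifts of the barrier against the geometry's own level, in the same order of levels. Set against B3LYP-D3(BJ)/def2-SVP, M06-2X/def2-TZVP//B3LYP-D3(BJ)/def2-SVP raises the barrier, counted from the minimum at the reactant end of the path, by 5.6 kcal/mol, both in electronic energy in the gas phase. Set against B3LYP-D3(BJ)/def2-SVP, ωB97M-V/def2-TZVP//B3LYP-D3(BJ)/def2-SVP raises the barrier, counted from the minimum at the reactant end of the path, by 3.1 kcal/mol, both in electronic energy in the gas phase.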